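`C[N-:9][N+:5]#[C:3]C(F)(F)F.COC(=O)O[CH:4]=[C:8](C)C>>COC(=O)O[C@H:4]1[N:9](C)[N:5]=[C:3](C(F)(F)F)[C:8]1(C)C`

`C[N-:9][N+:5]#[C:3]C(F)(F)F.C[C:8](C)=[CH:4]CC#N>>C[N:9]1[N:5]=[C:3](C(F)(F)F)[C:8](C)(C)[C@H:4]1CC#N`

One class holds both reactions shown: taken from left to right as drawn, either one is a 1,3-dipolar cycloaddition of a nitrile imine to an alkene.

A single group is changed, and it stands on C4: the methoxycarbonyloxy member has it bound there through an oxygen atom, the cyanomethyl member through a methylene carbon that carries the cyano group. Each left-hand side holds two molecules. The first is the same nitrile imine in both members, with a methyl group on N9, then N5, then C3, which carries a trifluoromethyl group. N9 is drawn with a negative charge and N5 with a positive charge. The second molecule is the alkene, with C4 double-bonded to C8; C8 carries two methyl groups, and C4 carries one hydrogen and the changed group.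

Each right-hand side holds one molecule, a five-membered ring of N9, N5, C3, C8 and C4, drawn with no formal charges. Two new bonds appear in both members: C3-C8 forms and N9-C4 forms. No link between two atoms is lost outright. C8-C4 drops to a single bond, and C3-N5, drawn triple on the left, is drawn double on the right.

The changed group sits directly on C4 on both sides. That places it on an atom of the new N9-C4 bond and on one end of C8-C4, and next to C8, an atom of the new C3-C8 bond.

Reaction energies are ranked with their signs, the more negative being the lower, and not ranked at 1.0 kcal/mol or less apart; the structures of reactants and products were optimised once, at B3LYP-D3(BJ)/def2-SVP, and both levels use them; the four reaction energies are electronic energies, computed for the gas phase; either member's reaction energy is a difference between the separate, relaxed molecules of the two sides: right-hand side less left-hand side. Taken at B3LYP-D3(BJ)/def2-SVP, the reaction energy is -72.6 kcal/mol in the methoxycarbonyloxy member's case and -70.1 kcal/mol in the cyanomethyl member's; the difference comes to 2.5 kcal/mol, and the lower value belongs to the methoxycarbonyloxy member. At ωB97M-V/def2-TZVP, -77.3 kcal/mol is computed as the reaction energy of the methoxycarbonyloxy member, -74.4 kcal/mol as that of the cyanomethyl member; the two differ by 2.9 kcal/mol, with the methoxycarbonyloxy member the lower. The cyanomethyl member's reaction energy less the methoxycarbonyloxy member's equals the energy of an exchange on paper, in which the cyanomethyl member's reaction runs forwards and the methoxycarbonyloxy member's backwards. The shifts from B3LYP-D3(BJ)/def2-SVP to ωB97M-V/def2-TZVP are -4.7 kcal/mol (the methoxycarbonyloxy member) and -4.3 kcal/mol (the cyanomethyl member); the difference between the two changes by 0.4 kcal/mol, from +2.5 kcal/mol to +2.9 kcal/mol. For 178 counted pairs from 213 reactions of the class, 0.6 kcal/mol is the median size of a difference's change, 5.2 kcal/mol that of a reaction energy's shift; in eight pairs out of ten the change is 1.0 kcal/mol or less; a lower member is named at B3LYP-D3(BJ)/def2-SVP in 123 pairs; at ωB97M-V/def2-TZVP that member stays lower in 103, gives way in 3, and the call is too close in 17; this pair was itself counted for the class. Looking ahead to the next pair of this class, take the difference at ωB97M-V/def2-TZVP to be its value at B3LYP-D3(BJ)/def2-SVP: within 1.0 kcal/mol of that value eight times out of ten; in 103 of the 123 ranked pairs the lower member stays the same; a difference changes by 0.6 kcal/mol in the median, a reaction energy on its own shifts by 5.2 kcal/mol: at least twice as much; the 1.0 kcal/mol reflects how the differences scatter, not how accurate either level is. Carried over unchanged, this pair's difference would be off by 0.4 kcal/mol, within the 1.0 kcal/mol allowed; the ranking is the same both times: the methoxycarbonyloxy member lies lower at B3LYP-D3(BJ)/def2-SVP and at ωB97M-V/def2-TZVP.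

How often such an estimate holds was counted on some computed cases of the class; for further cases it may hold less often.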